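`COC(=O)[C:2]1=[C:5](c2ccc(C#N)cc2)[N:1](C)[C:10](=[O:3])[C:4]1=[O:8]>>COC(=O)[C:2](/[C:5](c1ccc(C#N)cc1)=[N:1]/C)=[C:4]=[O:8].[C-:10]#[O+:3]`

`COC(=O)[C:2]1=[C:5](c2ccccc2F)[N:1](C)[C:10](=[O:3])[C:4]1=[O:8]>>COC(=O)[C:2](/[C:5](c1ccccc1F)=[N:1]/C)=[C:4]=[O:8].[C-:10]#[O+:3]`

Read from left to right, both reactions drawn here are of one class: each is a loss of carbon monoxide from a pyrrole-2,3-dione to an imidoylketene.

The same core runs through the 4-cyanophenyl member and the 2-fluorophenyl member: a five-membered ring of four carbons and one nitrogen. The ring atoms run N1, C5, C2, C4, C10 and back to N1, with the ring double bond between C2 and C5. C2 carries a methyl ester, N1 carries a methyl group, C4 holds the ketone oxygen O8, and C10 holds the amide oxygen O3.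

The bond changes are the same in both members. Two bonds break, N1-C10 and C10-C4, and no bond forms between atoms that were apart. That cuts C10 out of the ring with O3 still on it, and the pair leaves as carbon monoxide. N1-C5 rises to a double bond, giving an imine whose nitrogen keeps its methyl group. C4-C2 rises to a double bond, so C2, C4 and O8 make up the ketene end. C2-C5 drops to a single bond, and C10-O3 rises to a triple bond.

The one group that differs is the aryl group on C5. C5 stands in neither breaking bond, and it sits next to N1, whose bond to C10 breaks. In the 4-cyanophenyl member, the cyano group sits on the benzene carbon opposite the one joined to C5. In the 2-fluorophenyl member, the fluorine sits on the benzene carbon beside that one. Each member gives its own imidoylketene, with the aryl group on C5, plus carbon monoxide.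

No structure is optimised anew in the solvent model: the geometries are the gas-phase ones; all barriers here are electronic energies from one level, B3LYP-D3(BJ)/def2-SVP; gaps of 1.0 kcal/mol or less are left uncalled; both members' barriers are counted from the reactant at its lowest located minimum.

In the gas phase, the 4-cyanophenyl member has a barrier of 44.8 kcal/mol and the 2-fluorophenyl member one of 45.4 kcal/mol; with 0.6 kcal/mol between the two, the barriers are too close to call.

In a conductor-like polarizable continuum model of acetonitrile one finds a barrier of 50.3 kcal/mol for the 4-cyanophenyl member and of 51.5 kcal/mol for the 2-fluorophenyl member; between the two lies a gap of 1.2 kcal/mol, the 4-cyanophenyl member being the lower.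

Between the gas phase and the conductor-like model of acetonitrile the two barriers move by +5.5 kcal/mol (the 4-cyanophenyl member) and +6.1 kcal/mol (the 2-fluorophenyl member): the gap (the 2-fluorophenyl member's barrier less the 4-cyanophenyl member's) goes from +0.6 kcal/mol to +1.2 kcal/mol and so moves by 0.6 kcal/mol.

For the 202 pairs counted in this class, which 139 reactions make up, 5.0 kcal/mol is the median size of a barrier's move and 0.7 kcal/mol that of a gap's; eight of ten gaps move by 1.6 kcal/mol or less; of the 139 pairs whose gap is called in the gas phase, the order is kept in the conductor-like model of acetonitrile by 125, turned round by none and too close to call for 14; this pair is one of those counted.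

Turning to a further pair of the class, the gap in the gas phase carries over to the conductor-like model of acetonitrile as it is, within 1.6 kcal/mol in eight cases of ten; the barriers themselves move at least twice as far: 5.0 kcal/mol in the median against 0.7 kcal/mol; the 1.6 kcal/mol comes from the spread of the gaps' moves and holds nothing of the error of the continuum model.

Here the gap moves by 0.6 kcal/mol and so lies within the 1.6 kcal/mol that eight of ten keep; too close to call in the gas phase, the pair's order is called in the conductor-like model of acetonitrile: the 4-cyanophenyl member has the lower barrier.

How often such an estimate holds was counted on some computed cases of the class; for further cases it may hold less often.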